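`C[N:5]([C:4](=O)O)[CH:7](C)[NH2:3]`

Look at the ring of four reacting atoms at the saddle point, N3, C4, N5 and C7, in this step: `C[N:5]([C:4](=O)O)[CH:7](C)[NH2:3]>>C/[N:5]=[CH:7]\C.O=[C:4](O)[NH2:3]`. Read the left side with me. C7 carries a methyl group, the amino nitrogen N3 and the nitrogen N5. N5 in turn carries a methyl group and C4, the carbon with the two oxygens. What must change to reach the right side? The C4-N3 bond forms, N5-C4 breaks, C7-N3 breaks, and C7-N5 rises to a double bond. One product keeps N5 and C7; the other keeps N3 and C4.

Where do the structures come from? The saddle point and the minima on both sides were optimised at B3LYP-D3(BJ)/def2-SVP, and every other level you meet here is a single point on those geometries. You now have three questions. How high is the saddle point above the reactant end? What is the energy difference between the two ends? And how far do these numbers differ from level to level?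

One convention covers what comes next: energies are given in electronic energy at B3LYP-D3(BJ)/def2-SVP in the gas phase, unless something else is named, and a barrier is counted from the minimum at the reactant end of the path. Start at the geometry's own level, where the calculation gives a barrier of 66.7 kcal/mol in electronic energy above the minimum at the reactant end of the path at B3LYP-D3(BJ)/def2-SVP in the gas phase. For the two ends of this path, you have a reaction energy in electronic energy between the minima at the two ends of the path at B3LYP-D3(BJ)/def2-SVP in the gas phase that comes to 2.8 kcal/mol.

Which level comes next? Take B3LYP/def2-SVP, with its name so close to the one you have just seen. Here the step has a barrier of 67.0 kcal/mol in electronic energy above the minimum at the reactant end of the path at B3LYP/def2-SVP//B3LYP-D3(BJ)/def2-SVP in the gas phase. Its two ends are separated by a reaction energy in electronic energy between the minima at the two ends of the path at B3LYP/def2-SVP//B3LYP-D3(BJ)/def2-SVP in the gas phase that comes to 0.4 kcal/mol. What is the shift? In electronic energy in the gas phase, the change from B3LYP-D3(BJ)/def2-SVP to B3LYP/def2-SVP//B3LYP-D3(BJ)/def2-SVP moves the barrier, counted from the minimum at the reactant end of the path, by 0.3 kcal/mol, which counts as about the same.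

Now turn to another functional and another basis set together, ωB97M-V/def2-TZVP. On the same structures, you find a barrier of 66.8 kcal/mol in electronic energy above the minimum at the reactant end of the path at ωB97M-V/def2-TZVP//B3LYP-D3(BJ)/def2-SVP in the gas phase. The two ends of the path show a reaction energy in electronic energy between the minima at the two ends of the path at ωB97M-V/def2-TZVP//B3LYP-D3(BJ)/def2-SVP in the gas phase that comes to 5.0 kcal/mol. And the shift for this barrier? In electronic energy in the gas phase, the change from B3LYP-D3(BJ)/def2-SVP to ωB97M-V/def2-TZVP//B3LYP-D3(BJ)/def2-SVP moves the barrier, counted from the minimum at the reactant end of the path, by 0.0 kcal/mol, which counts as about the same.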